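Take `C[C:1](=[C:8]=O)[C@H:7](C)N>>C[C@H:1]1[C:8](=O)[C@:7]1(C)N`: what has to happen to its bonds, and how much does its barrier depend on the kind of calculation?

C1-H7 and C7-C8 are the two bonds to be made, C7-H7 is the one to be broken, and C1-C8 drops to a single bond. The steps classed with this one are steps that start from one molecule, taken from a public data set and computed anew; they share one pattern of bonds with it: a carbon-carbon bond forms, a carbon-hydrogen bond forms, a carbon-hydrogen bond breaks and a carbon-carbon double bond becomes a single bond. The class takes in which changing bonds share an atom and leaves out all else in a structure; in size the members go up to 9 non-hydrogen atoms.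

The reactant is a ketene that also carries an amino group. C8 is the central ketene carbon: it bears the oxygen and is doubly bonded to C1. C1 carries a methyl group and is singly bonded to C7. C7 is a saturated carbon with four different neighbours: a methyl group, an amino group, the hydrogen H7 and C1. H7 starts on C7 and ends on the neighbouring carbon, C1. C8 starts with no bond to C7, and C1 stands between the two. At the saddle point the reacting atoms form a ring of four atoms. The product is a cyclopropanone: C1, C7 and C8 now make a three-membered carbon ring, with the carbonyl group at C8. C1 now bears a hydrogen and a methyl group, and C7 a methyl group and an amino group.

Barriers from the minimum at the reactant end of the path, in electronic energy, in the gas phase, on geometries optimised at B3LYP-D3(BJ)/def2-SVP. -2.7 kcal/mol: by so much this step's barrier moves from M06-2X/def2-TZVP, 70.9 kcal/mol, to ωB97M-V/def2-TZVP, 68.2 kcal/mol. In its class, 53 steps computed alike, the same change comes to -0.5 kcal/mol in the median and to between -2.0 kcal/mol and +0.8 kcal/mol in eight of ten: this step lies under the lower end of that span. The class's median move is small, -0.5 kcal/mol, so it is the allowance that counts; what carries over to a next step computed alike is the barrier at M06-2X/def2-TZVP plus the class's median, with an allowance of 1.5 kcal/mol, as an estimate of the barrier at ωB97M-V/def2-TZVP: in the class itself that held for eight of ten or more of the steps. Taken as it is, this step's barrier at M06-2X/def2-TZVP misses the one at ωB97M-V/def2-TZVP by 2.7 kcal/mol; with the median added it reads 70.4 kcal/mol and misses by 2.2 kcal/mol: outside the allowance. This step is itself among the 53 steps counted.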